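`[BH3-:5][NH3+:1].COC[C:6](C1CCC1)=[O:8]`

Two bonds must form, H1-O8 and H5-C6, and two must break, H1-N1 and B5-H5. Take nothing on trust; look at the drawing, atom by atom: `[BH3-:5][NH3+:1].COC[C:6](C1CCC1)=[O:8]>>[BH2:5][NH2:1].COC[C@H:6](C1CCC1)[OH:8]`.

The step drawn here, read from left to right, is a transfer of two hydrogens from an amine borane to a carbonyl group.

On the left, B5 and N1 are bonded to each other, with a formal negative charge on B5 and a formal positive charge on N1. B5 bears three hydrogens, H5 among them, and N1 bears three, H1 among them. In the ketone, C6 is joined to O8 by a double bond, to a methoxymethyl chain and to a ring. The ring on the ketone holds four carbons. On the right, C6 holds the former H5, O8 holds the former H1, and C6-O8 drops to a single bond. B5 and N1 have each given up one hydrogen. The ketone takes them at two different atoms. Each of those four bonds now has to show its numbers.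

Terms must be fixed. Unless something else is named, an energy here is an electronic energy at B3LYP-D3(BJ)/def2-SVP in the gas phase, and a barrier is counted from the complex of the two partners. By bond order is meant the Wiberg bond order in the IAO basis, by charge the IAO charge.

How far apart do H1 and O8 stand, and H5 and C6, at the opening point of the stretch? In the calculation, at 1% of the stretch of the path in which the bonds change the electronic energy at B3LYP-D3(BJ)/def2-SVP in the gas phase is 5.4 kcal/mol above the complex of the two partners, with H1-O8 at 1.67 Å (bond order 0.10), H5-C6 at 2.07 Å (0.05), H1-N1 at 1.04 Å (0.80), B5-H5 at 1.22 Å (0.91).

Where, then, does the transition state lie? By the calculation, the transition state lies at 40% of the stretch of the path in which the bonds change. How far have the bond changes come there? Judged by how far the bond changes have come at the transition state, 39% on average (under 40% early, over 60% late), the transition state is early; the per cent of the stretch says where it lies on the way, which is another measure. How high is the barrier? The computed path has a barrier of 12.4 kcal/mol in electronic energy above the complex of the two partners at B3LYP-D3(BJ)/def2-SVP in the gas phase. Beside it stands a barrier of 16.2 kcal/mol in electronic energy above the complex of the two partners at ωB97M-V/def2-TZVP//B3LYP-D3(BJ)/def2-SVP in the gas phase.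

Now take H1 alone. Do H1-O8 and H1-N1 change together, or one after the other? Along the path H1-O8 and H1-N1 change together. At the transition state, does either of those two bonds stand ahead of the other? H1-O8 and H1-N1 are about equally far along at the transition state. And H5, caught between B5 and C6: does B5-H5 or H5-C6 stand ahead there? B5-H5 and H5-C6 are about equally far along at the transition state.

How much remains of H1-N1 and B5-H5 on the far side of the transition state? Along the path, at 73% of the stretch of the path in which the bonds change the electronic energy at B3LYP-D3(BJ)/def2-SVP in the gas phase is 3.6 kcal/mol below the complex of the two partners, with H1-O8 at 0.98 Å (bond order 0.76), H5-C6 at 1.12 Å (0.80), H1-N1 at 1.75 Å (0.12), B5-H5 at 1.68 Å (0.13). Mind this: the point at 73% of that stretch is not the path's end: its energy stands 7.3 kcal/mol above the minimum at the product end of the path. The step comes out with a -10.9 kcal/mol reaction energy in electronic energy between the minima at the two ends of the path at B3LYP-D3(BJ)/def2-SVP in the gas phase.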